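`CO[C@:4]1(C(C)C)[CH:7]=[CH:2][C:1]1=O`

Take a look at the drawing with me. C4 carries a methoxy group and an isopropyl group, and it is bonded to C1, the carbonyl carbon. Next to C4 stands C7, which bears a hydrogen and is double-bonded to C2. The ring has four members. Here is the step as drawn: `CO[C@:4]1(C(C)C)[CH:7]=[CH:2][C:1]1=O>>CO/[C:4](C(C)C)=[CH:7]/[CH:2]=[C:1]=O`. The step drawn here, read from left to right, is an electrocyclic ring opening of a cyclobutenone to a vinylketene.

What must change? C1-C4 breaks. C1-C2 rises to a double bond. C7-C4 rises to a double bond as well. C2-C7 drops to a single bond.

What should you expect from these structures? The forecaster reasoned that the methoxy group would rotate outward during the opening and that the isopropyl group would rotate inward. It reasoned that an oxygen lone pair would mix into the developing pi system and ease the opening. It judged that the inward isopropyl group would cost only a little. It expected a barrier somewhat below that of unsubstituted cyclobutenone.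

And the overall energy? The forecaster reasoned that losing the four-membered ring would release energy and that forming a ketene would give part of it back. It thought that the methoxy group on an alkene carbon would gain conjugation and that the conjugated chain would tip the balance toward the product. It expected the step to be close to thermoneutral and mildly downhill.

So how high is the barrier? The level is ωB97M-V/def2-TZVP//B3LYP-D3(BJ)/def2-SVP in the gas phase and the energies are given in electronic energy, unless something else is named; a barrier is counted from the reactant at its lowest located minimum. The calculation gives a barrier of 28.4 kcal/mol in electronic energy above the reactant at its lowest located minimum at ωB97M-V/def2-TZVP//B3LYP-D3(BJ)/def2-SVP in the gas phase. The blind forecast of 25.0 kcal/mol for the barrier in electronic energy above the reactant at its lowest located minimum at ωB97M-V/def2-TZVP//B3LYP-D3(BJ)/def2-SVP in the gas phase was 3.4 kcal/mol too low.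

From where do you start the count? The minimum at the reactant end of the path is a starting point of its own. It carries a barrier of 28.1 kcal/mol in electronic energy above the minimum at the reactant end of the path at ωB97M-V/def2-TZVP//B3LYP-D3(BJ)/def2-SVP in the gas phase.

Now turn to the level of theory. Keeping the structures of the saddle point and of the minima on both sides as B3LYP-D3(BJ)/def2-SVP gave them, the barrier in electronic energy above the reactant at its lowest located minimum in the gas phase is 24.2 kcal/mol at B3LYP-D3(BJ)/def2-SVP, 28.5 kcal/mol at M06-2X/6-31G(d), 27.3 kcal/mol at M06-2X/def2-TZVP, 26.7 kcal/mol at PBE0-D3(BJ)/def2-SVP and 28.4 kcal/mol at ωB97M-V/def2-TZVP. What does each of the others do to the figure from the geometry's own level? Going from B3LYP-D3(BJ)/def2-SVP to M06-2X/6-31G(d)//B3LYP-D3(BJ)/def2-SVP, in electronic energy in the gas phase, raises the barrier, counted from the reactant at its lowest located minimum, by 4.3 kcal/mol. Likewise, going from B3LYP-D3(BJ)/def2-SVP to M06-2X/def2-TZVP//B3LYP-D3(BJ)/def2-SVP, in electronic energy in the gas phase, raises the barrier, counted from the reactant at its lowest located minimum, by 3.1 kcal/mol. Then, going from B3LYP-D3(BJ)/def2-SVP to PBE0-D3(BJ)/def2-SVP//B3LYP-D3(BJ)/def2-SVP, in electronic energy in the gas phase, raises the barrier, counted from the reactant at its lowest located minimum, by 2.6 kcal/mol.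

Where does the step lead? The opening comes with a reaction energy in electronic energy between the separate, relaxed molecules of the two sides at ωB97M-V/def2-TZVP//B3LYP-D3(BJ)/def2-SVP in the gas phase that comes to -4.7 kcal/mol. The blind forecast of -3.0 kcal/mol for the reaction energy in electronic energy between the separate, relaxed molecules of the two sides at ωB97M-V/def2-TZVP//B3LYP-D3(BJ)/def2-SVP in the gas phase was 1.7 kcal/mol too high, which counts as a hit. The path ends with a reaction energy in electronic energy between the minima at the two ends of the path at ωB97M-V/def2-TZVP//B3LYP-D3(BJ)/def2-SVP in the gas phase that comes to -1.6 kcal/mol. The same path also carries a reaction energy in electronic energy between the minima at the two ends of the path at B3LYP-D3(BJ)/def2-SVP in the gas phase that comes to -4.9 kcal/mol.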